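`CC[C:6](C(=O)OC)=[N+:7]=[N-:1].c1cc([C:4]#[CH:8])ccn1>>CC[C@@:6]1(C(=O)OC)[N:7]=[N:1][C:4](c2ccncc2)=[CH:8]1`

`COC(=O)[C:6](S(C)(=O)=O)=[N+:7]=[N-:1].c1cc([C:4]#[CH:8])ccn1>>COC(=O)[C@@:6]1(S(C)(=O)=O)[N:7]=[N:1][C:4](c2ccncc2)=[CH:8]1`

The two reactions shown share their class: either one, taken from left to right as drawn, is a 1,3-dipolar cycloaddition of a diazo compound to an alkyne.

Both reactions share the alkyne partner, in which C8 and C4 are joined by a triple bond, C4 carries a pyridine ring and C8 carries hydrogen, and both share a diazo carbon C6 that carries a methyl ester group. On the left-hand side of each reaction stand two separate molecules: the alkyne and a diazo compound, whose chain C6, N7, N1 is drawn with a double bond C6-N7, a double bond N7-N1, a positive formal charge on N7 and a negative formal charge on N1. On the right-hand side stands one molecule, with a ring of five atoms in the sequence C6, N7, N1, C4, C8 and no formal charges. The right-hand side has two bonds that the left-hand side lacks: C6-C8 forms and N1-C4 forms. C6-N7 drops to a single bond. The triple bond C8-C4 is drawn as a double bond on the right-hand side. No link between two atoms of the left-hand side is gone. C6 carries four single bonds on the right-hand side and is a stereocentre. The one group that is changed sits on C6: in the ethyl member it is an ethyl group, bonded through its methylene carbon, and in the methylsulfonyl member a methylsulfonyl group, bonded through sulfur. On each side of both reactions this group stands directly on C6, an atom whose bonds change.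

For both members the reaction energy is taken between the separate, relaxed molecules of the two sides, right-hand side less left-hand side; structures are not part of the comparison: reactants and products are those optimised at B3LYP-D3(BJ)/def2-SVP for both levels; neither the kind of energy nor the medium changes: each number is an electronic reaction energy in the gas phase; lower means more negative or less positive, and a lower member is named only where the two differ by more than 1.0 kcal/mol. The reaction energies at B3LYP/def2-SVP are -38.7 kcal/mol (the ethyl member) and -42.8 kcal/mol (the methylsulfonyl member): the methylsulfonyl member is lower in reaction energy by 4.1 kcal/mol. For the reaction energy at B3LYP-D3(BJ)/def2-SVP the calculation returns -46.9 kcal/mol for the ethyl member and -51.7 kcal/mol for the methylsulfonyl member; the methylsulfonyl member's reaction energy is the lower of the two, by 4.8 kcal/mol. Subtracting the ethyl member's reaction energy from the methylsulfonyl member's gives the energy of a formal exchange: the methylsulfonyl member's reaction forwards, the ethyl member's backwards. The step from B3LYP/def2-SVP to B3LYP-D3(BJ)/def2-SVP changes the reaction energy of the ethyl member by -8.2 kcal/mol and that of the methylsulfonyl member by -8.9 kcal/mol; the difference between the two changes by 0.7 kcal/mol, from -4.1 kcal/mol to -4.8 kcal/mol. For 329 pairs from 315 reactions of the class, signs aside, the median is 6.8 kcal/mol for a reaction energy's shift and 0.7 kcal/mol for a difference's change, and 1.7 kcal/mol bounds the change in eight pairs out of ten; ranking is possible at B3LYP/def2-SVP for 241 pairs: at B3LYP-D3(BJ)/def2-SVP the ranking comes out the same in 218, opposite in 5, too close to call in 18; this pair was itself counted. If a further pair from the class is to be judged, the difference at B3LYP/def2-SVP serves as the estimate at B3LYP-D3(BJ)/def2-SVP, to within 1.7 kcal/mol eight times out of ten; in 218 of the 241 ranked pairs the lower member stays the same; for a single reaction energy the median shift is 6.8 kcal/mol, two times the difference's 0.7 kcal/mol or more; the accuracy of either level is not what these counts test. This pair: a change of 0.7 kcal/mol in the difference, within the 1.7 kcal/mol that covers eight pairs in ten; the ranking is the same both times: the methylsulfonyl member lies lower at B3LYP/def2-SVP and at B3LYP-D3(BJ)/def2-SVP.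

How often such an estimate holds was counted on some computed cases of the class; for further cases it may hold less often.

On the same geometries the more reliable ωB97M-V/def2-TZVP gives reaction energies of -49.8 kcal/mol for the ethyl member and -48.5 kcal/mol for the methylsulfonyl member. By those values the ethyl member has the lower reaction energy, the reverse of the order found above.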